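The reaction under discussion is drawn as `CCCCC[C@H](C[C@](OCC(F)(F)F)([O-:8])[NH+:5]1CCCC1)N=C(N)N.c1cc[nH:6][c:4](=[O:1])c1>>CCCCC[C@H](C[C@](OCC(F)(F)F)([OH:8])[N:5]1CCCC1)N=C(N)N.c1cc[n:6][c:4]([OH:1])c1`. In the substrate, one tetrahedral carbon bears O8, N5 and a trifluoroethoxy group, and a methylene group links it to a carbon that carries a guanidine group and a pentyl chain. O8 has a formal negative charge and bears no hydrogen. N5 has a formal positive charge and bears H5. The substrate holds a saturated five-membered ring, and the pyridone is a six-membered ring. N5 is the ring nitrogen of the substrate. In the pyridone, N6 bears H6, and its neighbour C4 carries O1 as a carbonyl oxygen.

In the products, the former H6 stands on O8 and the former H5 on O1, and neither product has a formal charge. Two bonds therefore have to form, O8-H6 and H5-O1, and two have to break, N5-H5 and N6-H6. In the drawn product, O1-C4 drops to a single bond. In kind, the step is a proton relay through 2-pyridone that turns a zwitterionic tetrahedral adduct into the neutral one.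

The drawings leave several matters open. At the saddle point, does each hydrogen stand nearer its old partner or its new one? How much double-bond character remains between C4 and O1 there? How high is the barrier?

The reactant has an N5-H5 distance of 1.04 Å at the reactant end of the path and an N6-H6 distance of 1.05 Å at the reactant end of the path. Which of the two new bonds has the shorter distance at the saddle point? O8-H6 at the transition state, 1.15 Å, is shorter than H5-O1, 1.47 Å. And which of the two bonds that break? N5-H5 at the transition state, 1.10 Å, is shorter than N6-H6, 1.36 Å. The product has an O8-H6 distance of 0.99 Å at the product end of the path and an H5-O1 distance of 1.02 Å at the product end of the path.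

For the electronic picture at the saddle point, bond orders are Wiberg's, from GFN2-xTB. For the two new bonds the computed structure has O8-H6 with a bond order of 0.51 at the transition state and H5-O1 with a bond order of 0.20. For the two bonds that break it has N5-H5 with a bond order of 0.69 and N6-H6 with a bond order of 0.35. The carbon-oxygen bond of the pyridone appears as O1-C4 with a bond order of 1.39. Such figures describe a single structure, and they give no account of events in time.

What, then, of the energies? The neural network potential OrbMol v2 gave energies and geometries alike. For these energies, the level is OrbMol v2 in the gas phase, the energies are given in electronic energy and a barrier is counted from the minimum at the reactant end of the path, unless something else is named; at that end the molecules lie together as one complex. The calculation finds a 4.9 kcal/mol barrier. For the step as a whole it gives a reaction energy of 1.5 kcal/mol, between the minima at the two ends of the path, where the products lie together as one complex. Only one starting conformer was followed. The potential was trained to reproduce ωB97M-V/def2-TZVPD. To match DFT on steps of this kind, the energy of the saddle point was lowered by three tenths of a kcal/mol.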